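All right, let us start where the forecaster started. It could see the two structures, the list of bonds that change, the level and the medium, and it could see no number of the calculation. We put the same things on the board: `[NH2+]=[C-:8][NH2:10].[H]/[N:9]=[CH:3]/[CH2:6][CH2:7]C>>[H]/[N:10]=[C:8](\N)[CH2:6][CH:3]([NH2:9])[CH2:7]C`. Partner A is `[NH2:10][C-:8]=[NH2+]`, which bears H10, C8 and N10, and partner B is `[H]/[N:9]=[CH:3]/[CH2:6][CH2:7]C`, which bears C3, C6, C7 and N9.

Reading the drawing, C6-C8 forms, C3-C7 forms and N9-H10 forms, while C6-C7 breaks and N10-H10 breaks. C7 moves from C6 over to C3, and H10 crosses from N10 to N9. C3-N9 drops to a single bond, as does the bond from C8 to the unlabelled nitrogen, and C8-N10 rises to a double bond.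

Now we follow the forecaster's thinking. The forecaster reasoned that so many bonds changing at once should be costly. It thought the two nitrogens beside C8 would make partner A a stabilised carbene, reluctant to insert into a plain single bond. It reasoned, mistakenly, that C6-C7 would be an ordinary saturated bond with nothing beside it to help the break, when in fact C6 sits next to the C3-N9 π bond of the imine. It expected a barrier well beyond what a simple addition would need. The forecaster pictured the passage of H10 as the easy part, and it expected a compact ring to bring N10 and N9 close. N10-H10 should therefore be noticeably stretched at the transition state. The carbon skeleton would be the hard part, and C6-C8 should be only partly made there. The forecaster judged that bond making and bond breaking would be balanced, and that the saddle point would be central.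

Now we turn to the calculation, and we begin with the geometry. The optimised structure places C6-C8 at 2.09 Å at the transition state. The forecast of 2.15 Å for C6-C8 came out 0.06 Å too long, which counts as a hit. Next comes the bond that H10 must leave, with N10-H10 at 1.02 Å at the reactant end of the path and then N10-H10 at 1.06 Å at the transition state. For this bond, the forecast of 1.25 Å for N10-H10 came out 0.19 Å too long. The three other bonds that form or break stand at C3-C7 at 2.21 Å, N9-H10 at 1.77 Å and C6-C7 at 2.25 Å.

For the rest of the board, the bond orders are of Wiberg's kind, in the IAO basis and the charges are IAO charges, at B3LYP-D3(BJ)/def2-SVP. C6-C7 stands at 69% of its change in bond order at the transition state, and C6-C8 stands at 45% of its change in bond order. C3-C7 stands at 28% of its change in bond order; N10-H10 stands at 11% of its change in bond order, and N9-H10 stands at 9% of its change in bond order. The several forming and breaking bonds have made 32% of their change in bond order on average. The blind forecast that the transition state would be central does not hold: the saddle point is early. Along the path N10-H10 lags behind C6-C7, and along the path N10-H10 and N9-H10 change together. Two of the bonds that change order carry a C8-N10 bond order of 1.53 at the transition state and a C3-N9 bond order of 1.56.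

Which way does charge move between the partners? Partner A has given up 0.27 e of charge at the transition state. Atom by atom, we write -0.13 e on C8 at the reactant end of the path and then 0.09 e on C8 at the transition state. Beside it we write -0.42 e on N9 at the reactant end of the path and then -0.60 e on N9 at the transition state.

How high is the climb? What follows is electronic energy at ωB97M-V/def2-TZVP on geometries from B3LYP-D3(BJ)/def2-SVP in the gas phase wherever nothing else is named, with each barrier counted from the complex of the two partners. The step carries a reaction energy of -38.7 kcal/mol in electronic energy between the minima at the two ends of the path at ωB97M-V/def2-TZVP//B3LYP-D3(BJ)/def2-SVP in the gas phase. Keeping the structures of the saddle point and of the minima on both sides as B3LYP-D3(BJ)/def2-SVP gave them, the barrier in electronic energy above the complex of the two partners in the gas phase is 62.5 kcal/mol at B3LYP-D3(BJ)/def2-SVP, 68.5 kcal/mol at M06-2X/def2-TZVP and 71.3 kcal/mol at ωB97M-V/def2-TZVP. The blind forecast of 58.0 kcal/mol for the barrier in electronic energy above the complex of the two partners at ωB97M-V/def2-TZVP//B3LYP-D3(BJ)/def2-SVP in the gas phase came out 13.3 kcal/mol too low.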